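`CC(=O)OC[C:2](=[CH2:8])[CH-:5][N+:6](C)=[CH2:7]>>CC(=O)OC[C:2]1=[CH:5][N:6](C)[CH2:7][CH2:8]1`

`CC(C)(C)O[C:2](=[CH2:8])[CH-:5][N+:6](C)=[CH2:7]>>CC(C)(C)O[C:2]1=[CH:5][N:6](C)[CH2:7][CH2:8]1`

Taken from left to right as drawn, the one reaction is a 1,5-electrocyclisation of a C-vinyl azomethine ylide and so is the other.

The single change between the two structures is the group on C2: the acetoxymethyl member carries an acetoxymethyl group there, the tert-butoxy member a tert-butoxy group. On the left-hand side of each reaction stands an open-chain ylide. In it, C2 is joined by a double bond to the methylene carbon C8 and by a single bond to C5, which bears the negative formal charge; C5 is bonded to N6, which bears the positive formal charge and a double bond to the methylene carbon C7. On the right-hand side stands a neutral five-membered ring. Its atoms, in sequence, are C2, C5, N6, C7 and C8. In both reactions, C7-C8 forms and closes the ring, and no bond is lost outright. N6-C7 drops to a single bond, C2-C8 drops to a single bond, and C5-C2 rises to a double bond. The formal charges on C5 and N6 are gone. The varied group sits directly on C2, an atom whose bonds change, on both sides of each reaction. The acetoxymethyl group is attached through its methylene carbon, the tert-butoxy group through its oxygen.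

The same structures, those optimised at B3LYP-D3(BJ)/def2-SVP, are used at both levels; the reaction energies compared are electronic ones, for the gas phase; a difference of 1.0 kcal/mol or less is too close to call; above that, the lower reaction energy is the more negative or less positive one; for both members the reaction energy is taken between the reactant and the product, each at its lowest located minimum, right-hand side less left-hand side.

Taken at B3LYP/def2-SVP, the reaction energy is -39.3 kcal/mol in the acetoxymethyl member's case and -36.2 kcal/mol in the tert-butoxy member's; the acetoxymethyl member's reaction energy is the lower of the two, by 3.1 kcal/mol.

The acetoxymethyl member's reaction energy at B3LYP-D3(BJ)/def2-SVP amounts to -39.1 kcal/mol, the tert-butoxy member's to -35.6 kcal/mol; the acetoxymethyl member's reaction energy is the lower of the two, by 3.5 kcal/mol.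

The difference, the tert-butoxy member's reaction energy less the acetoxymethyl member's, is itself a reaction energy: that of a formal exchange, the tert-butoxy member's reaction run forwards and the acetoxymethyl member's run backwards.

From B3LYP/def2-SVP to B3LYP-D3(BJ)/def2-SVP, +0.2 kcal/mol is the shift of the acetoxymethyl member's reaction energy and +0.6 kcal/mol that of the tert-butoxy member's; that takes the difference from +3.1 kcal/mol to +3.5 kcal/mol: a change of 0.4 kcal/mol.

The count for this class covers 122 pairs built from 78 reactions: the median sizes are 0.6 kcal/mol for the shift of a reaction energy and 0.2 kcal/mol for the change of a difference; in eight pairs out of ten the change stays at 0.7 kcal/mol or less; of 107 pairs with a lower member at B3LYP/def2-SVP, that member is still the lower at B3LYP-D3(BJ)/def2-SVP in 105, the other one in none, and the call is too close in 2; this pair was itself counted.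

Looking ahead to the next pair of this class, the difference at B3LYP/def2-SVP is kept as the estimate at B3LYP-D3(BJ)/def2-SVP, with 0.7 kcal/mol either way covering eight cases out of ten; in 105 of the 107 ranked pairs the lower member stays the same; for a single reaction energy the median shift is 0.6 kcal/mol, two times the difference's 0.2 kcal/mol or more; the 0.7 kcal/mol reflects how the differences scatter, not how accurate either level is.

In this pair the difference changes by 0.4 kcal/mol, within the rule's 0.7 kcal/mol; the ranking is the same both times: the acetoxymethyl member lies lower at B3LYP/def2-SVP and at B3LYP-D3(BJ)/def2-SVP.

How often such an estimate holds was counted on some computed cases of the class; for further cases it may hold less often.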